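`[CH2:4]1[CH2:3][CH:1]([CH2:6][CH2:5][CH2:2]1)[n:7]1nnc(-c2nn(-c3c(Cl)cc(Cl)cc3)c(-c3ccc(cc3)Cl)c2C)n1`

The part that moves is the saturated carbon ring C1-C3-C4-C2-C5-C6 of this molecule: `[CH2:4]1[CH2:3][CH:1]([CH2:6][CH2:5][CH2:2]1)[n:7]1nnc(-c2nn(-c3c(Cl)cc(Cl)cc3)c(-c3ccc(cc3)Cl)c2C)n1`

No bond forms or breaks: this is a cyclohexane ring moving out of its chair. Its single substituent is the tetrazole, bonded to C1 through N7, and the carbon of the tetrazole carries a methylated pyrazole with a dichlorophenyl group and a chlorophenyl group. The neural network potential OrbMol v2 gave the energies and geometries.

The forecaster treated the ring as little different from parent cyclohexane, as it carried only the tetrazole at C1. Leaving the chair, it reasoned, required passage through a geometry with a run of adjacent carbons lying almost in one plane, where several torsions approached eclipsing and some ring angles opened, and that cost was taken to set the barrier. The flat aromatic tetrazole, held by a short bond and bearing no hydrogens beside N7, was expected to turn edge-on to the neighbouring ring hydrogens and add little. The forecaster also allowed the ring to flatten on its far side, near C4 and C2, keeping the substituent out of the way, and judged that the electronegative nitrogen altered the torsional cost only marginally. The distant pyrazole and chlorinated aryl groups were thought to offer weak dispersion contact and to keep their conformation unchanged. The twist-boat end point, finally, was expected to retain some torsional strain, placing it a little way above the chair, with the substituent changing this only slightly.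

The calculation runs as follows. N7 on C1 is equatorial in the starting chair. The ring sets out as a chair and ends as a twist-boat. Gas-phase electronic energy is meant, measured from the starting form. The path runs over a saddle point 11.5 kcal/mol above the start. A single initial conformer lies behind the barrier. For the barrier the guess was 10.6 kcal/mol, 0.9 kcal/mol too low. The step ends 6.1 kcal/mol above its start. For the end minus the start the forecast was 5.7 kcal/mol, 0.4 kcal/mol too low. The total pucker of the ring moves from 0.58 Å through 0.59 Å at the transition state to 0.79 Å. The potential approximates ωB97M-V/def2-TZVPD. From the twist-boat, the ring faces a return barrier of 5.4 kcal/mol. Other ways out of this chair, and the other chair, were not computed.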